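Start with what the drawing of the two molecules offers. One is `O=C1CC[N+:3](=[CH2:8])[N-:5]1`, a five-membered ring in which N5 carries a formal negative charge and is bonded to the carbonyl carbon. Its ring neighbour N3 carries a formal positive charge and a double bond out of the ring to the methylene carbon C8. The other is `Fc1cc(F)cc(C[C:1]#[CH:7])c1`, an alkyne whose terminal carbon C7 bears one hydrogen and whose inner carbon C1 bears a methylene link to a difluorophenyl ring. The atoms that must find new partners in the ring molecule are therefore C8 and N5, and they differ: a methylene carbon at one end, a nitrogen beside a carbonyl at the other. The two alkyne carbons differ as well: a hydrogen on C7, the difluorobenzyl group on C1.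

Which bonds can form between them? C8 and N5 must each bond to one alkyne carbon, and there are two ways to pair them. On the substituted carbon at nitrogen path, C8-C7 forms and N5-C1 forms, as drawn in `O=C1CC[N+:3](=[CH2:8])[N-:5]1.Fc1cc(F)cc(C[C:1]#[CH:7])c1>>O=C1CC[N:3]2[CH2:8][CH:7]=[C:1](Cc3cc(F)cc(F)c3)[N:5]12`, and the product is `O=C1CC[N:3]2[CH2:8][CH:7]=[C:1](Cc3cc(F)cc(F)c3)[N:5]12`. On the substituted carbon at carbon path, C8-C1 forms and N5-C7 forms, giving `O=C1CC[N:3]2[CH2:8][C:1](Cc3cc(F)cc(F)c3)=[CH:7][N:5]12`. In both products C8-N3 drops to a single bond and C1-C7 drops from a triple to a double bond.

What can one expect from the structures alone? The forecaster reasoned that the carbonyl would draw the negative charge of N5 away from that nitrogen. It reasoned, mistakenly, that C8 should therefore be the nucleophilic end, which in an azomethine imine like this one is the end nitrogen, N5. The forecaster thought that the alkyl group on C1 would leave C7 as the better acceptor site, probably wrongly, since such a group usually makes the terminal carbon the more nucleophilic one. It expected that C8 would bond to C7 and that N5 would close onto C1. The forecaster argued that the difluorobenzyl group should then stay away from the methylene end. The forecaster expected that the substituted carbon at nitrogen path would have the lower barrier. It judged that the alkyl group would act as a weak perturbation and that the gap between the barriers would still be clear.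

Now the barriers. Here the level is ωB97M-V/def2-TZVP//B3LYP-D3(BJ)/def2-SVP in the gas phase, energies are told in electronic energy and a barrier is measured from the separated molecules, save where something else is named. The blind forecast that the substituted carbon at nitrogen path would have the lower barrier holds: the barrier in electronic energy above the separated molecules at ωB97M-V/def2-TZVP//B3LYP-D3(BJ)/def2-SVP in the gas phase on the substituted carbon at nitrogen path, 6.8 kcal/mol, is lower than that on the substituted carbon at carbon path, 9.4 kcal/mol. Next, the size of the gap. The blind forecast of 2.5 kcal/mol for the gap by which the substituted carbon at nitrogen path would lie below the other, both barriers taken in electronic energy above the separated molecules at ωB97M-V/def2-TZVP//B3LYP-D3(BJ)/def2-SVP in the gas phase, came out 0.1 kcal/mol too small, which counts as a hit.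

What is the standing of the two paths in the calculation? The barrier in electronic energy above the separated molecules at ωB97M-V/def2-TZVP//B3LYP-D3(BJ)/def2-SVP in the gas phase of the substituted carbon at carbon path lies 2.6 kcal/mol above that of the substituted carbon at nitrogen path. The substituted carbon at nitrogen path is favoured over the substituted carbon at carbon path, of the paths computed.

How far has each path come at its transition state? Bond orders are Wiberg bond orders in the IAO basis and charges are IAO charges, at B3LYP-D3(BJ)/def2-SVP. The transition state is early in both paths. As for progress, the mean share of their change in bond order that the two forming bonds have made at the transition state of the substituted carbon at nitrogen path, 27%, and that at the transition state of the substituted carbon at carbon path, 30%, are about the same.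

Do the two new bonds keep pace with each other on a given path? The synchronicity at the transition state of the substituted carbon at carbon path, 0.88, is larger than that at the transition state of the substituted carbon at nitrogen path, 0.69. C8-C7 is further along than N5-C1 at the transition state of the substituted carbon at nitrogen path.

How is charge spread over the reacting atoms? At the methylene carbon, the charge on C8 at the transition state of the substituted carbon at nitrogen path, -0.15 e, is more positive than that at the transition state of the substituted carbon at carbon path, -0.18 e. At the nitrogen beside the carbonyl, the charge on N5 at the transition state of the substituted carbon at carbon path, -0.28 e, is more positive than that at the transition state of the substituted carbon at nitrogen path, -0.31 e. The alkyne carbons of the substituted carbon at nitrogen path show C7 with a charge of -0.27 e at the transition state of the substituted carbon at nitrogen path and C1 with a charge of 0.03 e. Those of the substituted carbon at carbon path show C1 with a charge of -0.09 e at the transition state of the substituted carbon at carbon path and C7 with a charge of -0.18 e.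

And the two products? The reaction energy in electronic energy between the separate, relaxed molecules of the two sides at ωB97M-V/def2-TZVP//B3LYP-D3(BJ)/def2-SVP in the gas phase on the substituted carbon at carbon path, -59.5 kcal/mol, is higher than that on the substituted carbon at nitrogen path, -61.7 kcal/mol.

Finally, a second set of barriers stands beside the first. The barrier in electronic energy above the separated molecules at B3LYP-D3(BJ)/def2-SVP in the gas phase on the substituted carbon at carbon path, 5.0 kcal/mol, is higher than that on the substituted carbon at nitrogen path, 0.7 kcal/mol.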